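The forecaster could see the structures and the bonds that change, and it could see no number of the calculation.

The reaction as drawn is `FC(F)(c1ccc(cc1)C(=O)c1c[n:9]([CH2:7])cc1)F.[CH:5](C#N)=[CH2:4]>>FC(c1ccc(cc1)C(=O)c1cc[n:9]([CH2:7][CH2:4][CH:5]C#N)c1)(F)F`.

What happens here is an attack of a carbon radical on an alkene with an acceptor group.

What do the structures show? The substrate carries the radical carbon C7 on the ring nitrogen N9. In the acrylonitrile, C4 is the terminal carbon and C5 bears the cyano group. C7-C4 forms, and C4-C5 falls to a single bond.

How long should the bond between C7 and C4 be at the transition state? The forecaster expected a clearly exothermic step because a sigma bond would be gained for a pi bond. It reasoned that such a step should have an early transition state with a long forming bond.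

How high should the barrier be? The forecaster judged the radical at C7 to be less donating than a simple aminoalkyl radical because the acyl group would withdraw density. It still expected a good match with the electron-poor alkene, and it reasoned that this polar assistance should lower the barrier. Delocalisation into the ring should offset some of that gain. The forecaster argued that weak attraction between the partners would be lost at the saddle point, and that this loss would add to the barrier. Stiffening soft modes should add a further increment in free energy.

What does the calculation give?

The neural network potential OrbMol v2 supplied the geometries and energies. Gas-phase free energy (1 atm, 298 K, Grimme's treatment of low modes) is meant, counted from the partners' complex.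

How high is the barrier, then? The computation shows a 10.4 kcal/mol barrier. The blind forecast of 10.0 kcal/mol for the barrier came out 0.4 kcal/mol too low. The step as a whole carries a reaction energy of -18.5 kcal/mol from one end of the path to the other. Only one starting arrangement and conformer of the partners was followed.

How long are the bonds in each picture? The reactant side has C4-C5 at 1.33 Å at the reactant end of the path and N9-C7 at 1.37 Å at the start of the path. The optimised product has C7-C4 at 1.53 Å at the path's product end, C4-C5 at 1.49 Å at the product end and N9-C7 at 1.45 Å at the end of the path. The saddle point shows C4-C5 at 1.36 Å at the saddle and N9-C7 at 1.37 Å at the saddle. Between the two reacting carbons the same structure has C7-C4 of length 2.26 Å at the saddle point. The guess of 2.29 Å for C7-C4 came out 0.03 Å too long. The potential approximates ωB97M-V/def2-TZVPD.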